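Let us start with what is on the board: `COC(=O)CC[S:7]C.COC(=O)[CH2:3][Br:9]>>COC(=O)CC[S@@+:7](C)[CH2:3]C(=O)OC.[Br-:9]`. On the left, S7 carries a methyl group and a two-carbon chain that ends in a methyl ester. C3 is a methylene carbon with Br9 on one side and the carbonyl carbon of a second ester group on the other. On the right, S7 has three carbon neighbours and a positive formal charge, and Br9 stands alone as bromide with a negative formal charge. So S7-C3 forms and C3-Br9 breaks. Two neutral molecules go in; a cation and an anion come out.

The step drawn here, read from left to right, is a bimolecular alkylation of a sulfide by an alkyl halide to a sulfonium salt.

Here are the questions for the board. How high is the saddle point between the two ends? Is that height one number, or does it depend on the kind of energy we write next to it? How far does each choice move it?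

Any answer needs a convention. For what comes next, barriers are counted from the separated molecules; unless something else is named they are given in electronic energy, in a conductor-like polarizable continuum model of acetonitrile, at ωB97M-V/def2-TZVP//B3LYP-D3(BJ)/ma-def2-SVP (with p functions on hydrogen); the geometries were optimised in that medium too. Our reference is the bare number. For the saddle point that links S7, C3 and Br9, the calculation finds a barrier in electronic energy above the separated molecules at ωB97M-V/def2-TZVP//B3LYP-D3(BJ)/ma-def2-SVP (with p functions on hydrogen) in a conductor-like polarizable continuum model of acetonitrile that comes to 15.6 kcal/mol.

Now we walk through the kinds of energy, one at a time, and every number we write belongs to one and the same saddle point. The zero-point term comes in next, and the step carries a barrier in electronic energy with zero-point energy above the separated molecules at ωB97M-V/def2-TZVP//B3LYP-D3(BJ)/ma-def2-SVP (with p functions on hydrogen) in a conductor-like polarizable continuum model of acetonitrile that comes to 16.8 kcal/mol. Thermal terms turn that into an enthalpy, and the board gets a barrier in enthalpy above the separated molecules at ωB97M-V/def2-TZVP//B3LYP-D3(BJ)/ma-def2-SVP (with p functions on hydrogen) in a conductor-like polarizable continuum model of acetonitrile that comes to 16.7 kcal/mol.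

The next column holds the quantity that enters the rate constant in transition state theory: the difference between the saddle point and the reactants at a chosen temperature and standard state. Here the step carries a barrier in free energy (harmonic, 1 atm) above the separated molecules at ωB97M-V/def2-TZVP//B3LYP-D3(BJ)/ma-def2-SVP (with p functions on hydrogen) in a conductor-like polarizable continuum model of acetonitrile that comes to 30.8 kcal/mol. Written as a shift, going from electronic energy to free energy (harmonic, 1 atm) at B3LYP-D3(BJ)/ma-def2-SVP (with p functions on hydrogen) in a conductor-like polarizable continuum model of acetonitrile raises the barrier, counted from the separated molecules, by 15.2 kcal/mol.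

Two choices live inside that column. One is the treatment of the low modes, and here the board gets a barrier in free energy (low modes after Grimme, 1 atm) above the separated molecules at ωB97M-V/def2-TZVP//B3LYP-D3(BJ)/ma-def2-SVP (with p functions on hydrogen) in a conductor-like polarizable continuum model of acetonitrile that comes to 31.1 kcal/mol. The other is the standard state. With the harmonic modes kept, the saddle point comes out with a barrier in free energy (harmonic, 1 M) above the separated molecules at ωB97M-V/def2-TZVP//B3LYP-D3(BJ)/ma-def2-SVP (with p functions on hydrogen) in a conductor-like polarizable continuum model of acetonitrile that comes to 28.9 kcal/mol. With both choices made at once, we write a barrier in free energy (low modes after Grimme, 1 M) above the separated molecules at ωB97M-V/def2-TZVP//B3LYP-D3(BJ)/ma-def2-SVP (with p functions on hydrogen) in a conductor-like polarizable continuum model of acetonitrile that comes to 29.2 kcal/mol.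

That leaves the question of where the step leads. The path has a reaction energy of -8.7 kcal/mol in electronic energy between the minima at the two ends of the path at B3LYP-D3(BJ)/ma-def2-SVP (with p functions on hydrogen) in a conductor-like polarizable continuum model of acetonitrile. It also has a reaction energy of -8.7 kcal/mol in electronic energy between the minima at the two ends of the path at ωB97M-V/def2-TZVP//B3LYP-D3(BJ)/ma-def2-SVP (with p functions on hydrogen) in a conductor-like polarizable continuum model of acetonitrile.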